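For the step `C/[N:2]=[CH:6]/[O:9][c:3]1ccccc1C#N>>C[N:2]([CH:6]=[O:9])[c:3]1ccccc1C#N`, what barrier and reaction energy does each level of theory give, and how far does each barrier lie from its value at the level of the geometry?

C3-N2 has to be made and C3-O9 has to be broken. The ring carbon C3 leaves O9 and ends up bonded to N2, the nitrogen that carries the methyl group. In the same step O9-C6 rises to a double bond and C6-N2 drops to a single bond, and the product carries a formyl group on N2. The cyano group stands on the ring carbon next to C3 in both structures. As drawn, from left to right, this step is a Chapman rearrangement.

The saddle point and the minima on both sides were optimised at B3LYP-D3(BJ)/def2-SVP in the gas phase, and every other level here is a single point on those structures. How high does the saddle point stand above the reactant? Where does the product lie? How far do these numbers differ from level to level?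

What follows is electronic energy at B3LYP-D3(BJ)/def2-SVP in the gas phase, with each barrier counted from the reactant at its lowest located minimum, wherever nothing else is named. The optimised structures give a barrier that comes to 40.1 kcal/mol in electronic energy above the reactant at its lowest located minimum at B3LYP-D3(BJ)/def2-SVP in the gas phase. On the product side the step shows a reaction energy of -20.4 kcal/mol in electronic energy between the reactant and the product, each at its lowest located minimum at B3LYP-D3(BJ)/def2-SVP in the gas phase.

The first single point keeps the basis set of the optimisation and yields a barrier that comes to 40.6 kcal/mol in electronic energy above the reactant at its lowest located minimum at B3LYP/def2-SVP//B3LYP-D3(BJ)/def2-SVP in the gas phase. Beside it stands a reaction energy of -18.8 kcal/mol in electronic energy between the reactant and the product, each at its lowest located minimum at B3LYP/def2-SVP//B3LYP-D3(BJ)/def2-SVP in the gas phase. From B3LYP-D3(BJ)/def2-SVP to B3LYP/def2-SVP//B3LYP-D3(BJ)/def2-SVP the barrier, counted from the reactant at its lowest located minimum, moves by 0.5 kcal/mol: the two values count as about the same; both barriers are in electronic energy in the gas phase.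

Two levels share a second basis set, and they come in turn. The first of them has a barrier that comes to 42.5 kcal/mol in electronic energy above the reactant at its lowest located minimum at M06-2X/6-311+G(d,p)//B3LYP-D3(BJ)/def2-SVP in the gas phase. For the product it has a reaction energy of -18.8 kcal/mol in electronic energy between the reactant and the product, each at its lowest located minimum at M06-2X/6-311+G(d,p)//B3LYP-D3(BJ)/def2-SVP in the gas phase. From B3LYP-D3(BJ)/def2-SVP to M06-2X/6-311+G(d,p)//B3LYP-D3(BJ)/def2-SVP the barrier, counted from the reactant at its lowest located minimum, rises by 2.4 kcal/mol; both barriers are in electronic energy in the gas phase. Its partner on that basis set has a barrier that comes to 40.1 kcal/mol in electronic energy above the reactant at its lowest located minimum at ωB97X-D/6-311+G(d,p)//B3LYP-D3(BJ)/def2-SVP in the gas phase. The product side of this step then shows a reaction energy of -20.9 kcal/mol in electronic energy between the reactant and the product, each at its lowest located minimum at ωB97X-D/6-311+G(d,p)//B3LYP-D3(BJ)/def2-SVP in the gas phase. From B3LYP-D3(BJ)/def2-SVP to ωB97X-D/6-311+G(d,p)//B3LYP-D3(BJ)/def2-SVP the barrier, counted from the reactant at its lowest located minimum, moves by 0.0 kcal/mol: the two values count as about the same; both barriers are in electronic energy in the gas phase.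

A third basis set serves the remaining two levels. One of them yields a barrier that comes to 37.9 kcal/mol in electronic energy above the reactant at its lowest located minimum at PBE0-D3(BJ)/def2-TZVP//B3LYP-D3(BJ)/def2-SVP in the gas phase. With it goes a reaction energy of -19.8 kcal/mol in electronic energy between the reactant and the product, each at its lowest located minimum at PBE0-D3(BJ)/def2-TZVP//B3LYP-D3(BJ)/def2-SVP in the gas phase. From B3LYP-D3(BJ)/def2-SVP to PBE0-D3(BJ)/def2-TZVP//B3LYP-D3(BJ)/def2-SVP the barrier, counted from the reactant at its lowest located minimum, falls by 2.2 kcal/mol; both barriers are in electronic energy in the gas phase. The other yields a barrier that comes to 40.6 kcal/mol in electronic energy above the reactant at its lowest located minimum at ωB97M-V/def2-TZVP//B3LYP-D3(BJ)/def2-SVP in the gas phase. Its product side shows a reaction energy of -18.1 kcal/mol in electronic energy between the reactant and the product, each at its lowest located minimum at ωB97M-V/def2-TZVP//B3LYP-D3(BJ)/def2-SVP in the gas phase. From B3LYP-D3(BJ)/def2-SVP to ωB97M-V/def2-TZVP//B3LYP-D3(BJ)/def2-SVP the barrier, counted from the reactant at its lowest located minimum, moves by 0.5 kcal/mol: the two values count as about the same; both barriers are in electronic energy in the gas phase.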